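Study note on one step, starting from the drawing: `N1(C(c2nn3c(cc(C4CC4)cc3C(F)(F)F)c2Cl)=O)C[CH2:2][C@]2(OC(=O)N(C2)C)[C@@H](O)C1.O=C1[N:3](C(=O)c2ccccc12)[O:5]>>FC(F)(F)c1cc(C2CC2)cc2c(c(C(N3C[C@H](O)[C@@]4([CH:2]C3)CN(C(=O)O4)C)=O)nn21)Cl.c1cccc2c1C([N:3](C2=O)[OH:5])=O`. In the substrate a six-membered nitrogen ring shares its spiro carbon with a five-membered cyclic carbamate. C2 is a ring methylene bonded to that spiro carbon, and it carries H2. The ring nitrogen carries an amide carbonyl. The phthalimide oxyl has its radical on O5, which is bonded to N3 of the imide ring. On the right, C2-H2 breaks, H2-O5 forms, and C2 is left as a carbon radical.

In kind, the step is a hydrogen atom transfer to the phthalimide N-oxyl radical.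

The forecaster was given the drawings, the bonds that change, the method and what was asked, and no number. The forecaster reasoned that the amide nitrogen lone pair could give the radical at C2 no stabilisation, and it thought that lone pair tied up with the carbonyl. It expected no help from any adjacent pi system either. The forecaster argued that the carbamate oxygen on the neighbouring spiro carbon would make the carbon-hydrogen bond slightly less hydridic. It reasoned that this polar mismatch with an electrophilic oxyl radical should raise the barrier a little. The forecaster judged the new oxygen-hydrogen bond to be weaker than a secondary carbon-hydrogen bond, and it expected an endergonic step. It reasoned that zero-point loss in the stretching bond would lower the free-energy barrier and that tightening of soft modes would raise it. It expected the two effects to cancel roughly or leave a small net increase. The forecaster reasoned that an uphill step should have a late transition state. It expected the hydrogen to sit closer to its new partner, with C2-H2 substantially stretched and H2-O5 fairly short. It pictured a near-linear transfer that would keep both distances compact.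

Now the energies: gas-phase free energy (low modes treated after Grimme, 1 atm and 298 K) is meant, counted from the two partners' complex. The source of both energies and geometries is OrbMol v2 (a neural network potential). The potential mimics ωB97M-V with def2-TZVPD. A small network taught on like steps at the potential's target DFT level adjusted the electronic energies and left the geometries unchanged.

The computation returns a barrier that comes to 22.6 kcal/mol, and the blind forecast of 19.0 kcal/mol for the barrier proved 3.6 kcal/mol too low. The step also carries a reaction energy of 11.8 kcal/mol between the two end minima, the products lying together as one complex. The start is one located arrangement of the partners, in one conformer, which need not be the lowest.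

Next, the geometry. For the nitrogen-oxygen link of the imide, the optimised structures have N3-O5 measuring 1.25 Å at the path's start, N3-O5 measuring 1.33 Å in the transition structure and N3-O5 measuring 1.36 Å in the path's last minimum. The bond that breaks appears with C2-H2 at 1.09 Å at the path's reactant end. The transition state has C2-H2 at 1.35 Å at the transition state; the guess of 1.33 Å for C2-H2 came out 0.02 Å too short. The forming bond appears with H2-O5 at 0.98 Å at the product end of the path. The transition state has an H2-O5 separation of 1.18 Å in the transition structure, and the guess of 1.18 Å for H2-O5 was right to the printed digit. Not drawn is a hydrogen bond at the end, from the former H2 to a hydroxyl oxygen. The thermal terms come from the potential without the correction.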